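Here is today's step on the board, so read it with me: `OC[C@@H]([OH:9])C(C(C(C)C)=O)=O.C1CCN(c2cc[n+:6](cc2)[C:7](C(C)C)=O)C1.CC(C)C([O-:4])=O>>CC([C:7]([O:9][C@@H](C(=O)C(=O)C(C)C)CO)=O)C.[OH:4]C(=O)C(C)C.c1(N2CCCC2)cc[n:6]cc1`. The forecaster pictured O9 attacking C7 and the isobutyrate taking H9 through O4 and C7-N6 breaking, all in one step. The change drawn is an acyl transfer from an acyl pyridinium ion to an alcohol, with a carboxylate taking the proton. The forecaster was given the drawings, the changing bonds, the method and the questions, and no number.

What should such a step cost? The forecaster expected the reactants to form a tightly bound ion pair with the carboxylate against the positive ring. Such a pair should cost some barrier because the charges would have to stay close while the reaction neutralised them. The loss of charge should nevertheless help the reaction. The secondary hydroxyl should be a weaker nucleophile and a better proton donor because of the neighbouring diketone unit. Deprotonation by the carboxylate should therefore come easily. The forecaster reasoned that the pyrrolidino group would make the acyl group less electrophilic. The pyridine should remain a decent leaving group once the tetrahedral centre had formed. The forecaster judged that these points gave one figure for the barrier.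

And the transition state? The forecaster expected C7 to be nearly tetrahedral there. C7-N6 should be stretched noticeably because the neutral pyridine would depart readily from an oxyanion-like centre. The proton should have moved past the midpoint because, the forecaster mistakenly reasoned, an alkoxide-like oxygen would otherwise develop; an attacking hydroxyl that kept its proton would in fact become oxonium-like. The carboxylate was thought to be a strong base.

Now you can set all of that beside the calculation. Behind energies and geometries stands OrbMol v2, which is a neural network potential. The potential imitates ωB97M-V/def2-TZVPD. Electronic energies were corrected by a small network taught on similar steps at the potential's target DFT level. The measure is gas-phase electronic energy, from the reactant-side minimum; in that minimum the molecules form a single complex.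

How high is the climb? You are looking at an activation barrier of 12.4 kcal/mol. The blind forecast of 12.0 kcal/mol for the barrier lies 0.4 kcal/mol under the calculated value. And the overall balance? Here the computation yields a 3.7 kcal/mol reaction energy between the two end minima, with the products still together as one complex. The start is one located arrangement of the partners, in one conformer, which need not be the lowest.

Turn now to the bonds, one at a time. GFN2-xTB gave the Wiberg bond orders.

What about the bond to the ring? In the reactants you have a C7-N6 distance of 1.47 Å at the start of the path. The saddle point carries a bond order of 0.75 for C7-N6 at the saddle and C7-N6 measuring 1.57 Å at the saddle. The forecast of 1.80 Å for C7-N6 is 0.23 Å longer than the calculated value.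

And the new bond between O9 and C7? The optimised transition state has a bond order of 0.50 for O9-C7 and O9-C7 measuring 1.76 Å. In the product you find O9-C7 of length 1.39 Å at the end of the path.

Then to the proton, H9. In the reactants H9 is bonded to O9, with O9-H9 of length 1.01 Å at the path's reactant end. The saddle point shows O9-H9 of length 1.61 Å in the transition state and a bond order of 0.10 for O9-H9. Now look at its partner on the other side, O4. The product has H9-O4 of length 0.98 Å at the product end. At the transition state you read a bond order of 0.73 for H9-O4 in the transition structure and H9-O4 measuring 1.01 Å in the transition structure. The forecast of 1.15 Å for H9-O4 is 0.14 Å longer than the calculated value. Electronic energies contain no zero-point energy, and a hydrogen moves in this step. At the end of this path the pyridine has left the carbon; a shallow tetrahedral adduct on the way is not ruled out at the reference level.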